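`O=C[C@H]1[C@H](C(F)(F)F)[C@H:8]2[N:3]=[N:1][C@@H:7]1[CH:6]=[N:2]2`

A: The trifluoromethyl group sits on the ring carbon next to C8, and the aldehyde group sits on the ring carbon next to C7. C8 also carries N2 and N3, while C7 also carries C6 and N1. The step as drawn is `O=C[C@H]1[C@H](C(F)(F)F)[C@H:8]2[N:3]=[N:1][C@@H:7]1[CH:6]=[N:2]2>>O=C[C@H]1[C@H](C(F)(F)F)[CH:8]=[N:2][CH:6]=[CH:7]1.[N:1]#[N:3]`.

B: What kind of step is that?

A: The step drawn here, read from left to right, is a retro-Diels-Alder loss of dinitrogen from the bridged adduct of an azine and an alkene or allene.

B: Which bonds have to go?

A: C7-N1 and N3-C8 break, and N1 and N3 leave as dinitrogen. In the ring, C7-C6 rises to a double bond, C8-N2 rises to a double bond and N2-C6 drops to a single bond, while the departing N1-N3 rises to a triple bond.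

B: What would one expect from the structures alone?

A: The forecaster reasoned that bicyclic azo compounds of this kind should lose dinitrogen readily. It judged the aldehyde and trifluoromethyl groups too remote from the breaking bonds to change the barrier much. The release of so stable a small molecule should make the step strongly exothermic, and that should place the transition state early.

B: And the two bridgeheads?

A: The forecaster argued that a lone pair on N2 would help N3 depart from C8. With only C6 as its unsaturated neighbour, C7 should let go of N1 later. It expected N3-C8 to lengthen first and C7-N1 to follow, in one asynchronous stage with no intermediate.

B: Then walk along the path from the reactant end.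

A: By bond order is meant the Wiberg bond order in the IAO basis. Energies are given in electronic energy at B3LYP-D3(BJ)/def2-SVP in the gas phase and a barrier is counted from the minimum at the reactant end of the path, unless something else is named. Take C7-N1 and N3-C8: at 1% of the stretch of the path in which the bonds change, the electronic energy at B3LYP-D3(BJ)/def2-SVP in the gas phase is 1.2 kcal/mol above the minimum at the reactant end of the path, with C7-N1 at 1.58 Å (bond order 0.87), N3-C8 at 1.56 Å (0.88).

B: Where does the transition state lie?

A: The transition state lies at 26% of the stretch of the path in which the bonds change. The blind forecast that the transition state would be early holds: at the transition state the two breaking bonds stand, on average, at 37% of their change in bond order; under 40% counts as early and over 60% as late, so it is early; the per cent of the stretch measures something else, the place on the way.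

B: Do the two breaking bonds change together or one after the other?

A: C7-N1 and N3-C8 are about equally far along at the transition state. C7-N1 has made half of its change by 32% of the stretch of the path in which the bonds change, and N3-C8 has made half of its change by 36% of that stretch. On the sequence, the blind forecast that N3-C8 would change before C7-N1 along the path stays open: the calculation does not settle it. The forecast that the path would run in one stage holds: along the path the bonds change in one stage.

B: How high is the barrier?

A: The calculation gives a barrier of 10.0 kcal/mol in electronic energy above the minimum at the reactant end of the path at ωB97M-V/def2-TZVP//B3LYP-D3(BJ)/def2-SVP in the gas phase. Along the path itself stands a barrier of 6.9 kcal/mol in electronic energy above the minimum at the reactant end of the path at B3LYP-D3(BJ)/def2-SVP in the gas phase. The blind forecast of 20.0 kcal/mol for the barrier in electronic energy above the minimum at the reactant end of the path at B3LYP-D3(BJ)/def2-SVP in the gas phase was 13.1 kcal/mol too high.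

B: Where do C7-N1 and N3-C8 stand further on?

A: At 99% of the stretch of the path in which the bonds change, the electronic energy at B3LYP-D3(BJ)/def2-SVP in the gas phase is 22.6 kcal/mol below the minimum at the reactant end of the path, with C7-N1 at 2.59 Å (bond order 0.04), N3-C8 at 2.46 Å (0.05). The path goes on beyond the point at 99% of that stretch: the energy there is still 11.9 kcal/mol above the minimum at the product end of the path. The step as drawn carries a reaction energy of -34.5 kcal/mol in electronic energy between the minima at the two ends of the path at B3LYP-D3(BJ)/def2-SVP in the gas phase.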